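A: `C#[C:5][C@@H:4](C)[O:14][CH:10]=[O:12]>>[O+:12]#[C-:10].C[CH:4]=[O:14].C#[CH:5]` is the first reaction. C5-H10 forms; C10-H10 breaks, C4-C5 breaks and O14-C10 breaks. One bond forms and three break.

B: Say what the molecule is, starting at C4.

A: The reactant `C#[C:5][C@@H:4](C)[O:14][CH:10]=[O:12]` is a formate ester of a secondary alcohol. C4 is the stereocentre. It carries a methyl group, one hydrogen, the ethynyl group through C5, and the ester oxygen O14. O14 is bonded to the formyl carbon C10, which bears H10 and the carbonyl oxygen O12.

B: Then H10 and C5 are four bonds apart along the chain H10, C10, O14, C4, C5.

A: Yes, and at the saddle point those five of the six named atoms make up a ring. O12 lies outside it, and its bond to C10 is among those that change.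

B: Name the fragments, beginning with the one that keeps C10.

A: C10 and O12 leave as carbon monoxide, `[O+:12]#[C-:10]`. C4 keeps its methyl group and its hydrogen, C4-O14 rises to a double bond, and the result is acetaldehyde, `C[CH:4]=[O:14]`. C5 takes H10, and the ethynyl group becomes acetylene, `C#[CH:5]`. Three molecules stand where one stood, and the stereocentre at C4 is gone. Now `O=[C:3]1[O:7][CH2:6][C@@:13]12CO2>>O=[C:3]=[C:13]1CO1.[O:7]=[CH2:6]` is the second reaction. C6-C13 breaks and C3-O7 breaks. Two bonds break and none forms.

B: Describe the rings around C13.

A: The reactant `O=[C:3]1[O:7][CH2:6][C@@:13]12CO2` is a spiro compound. One ring has four members: the carbonyl carbon, the ring oxygen, a methylene carbon and the spiro carbon. It is a lactone. The other ring has three members, an epoxide built from the spiro carbon, a second methylene carbon and an oxygen. In labels, C3 is the carbonyl carbon, O7 the ring oxygen, C6 the methylene carbon and C13 the spiro centre.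

B: C3, O7, C6 and C13 are then the whole group of reacting atoms.

A: They are, and at the saddle point the reacting atoms make a ring of four atoms. The two bonds that break share no atom. C3-C13 rises to a double bond and O7-C6 rises to a double bond. O7 and C6 leave as formaldehyde, `[O:7]=[CH2:6]`. C3 and C13 stay in a ketene, `O=[C:3]=[C:13]1CO1`, in which C13 is still part of the epoxide. The epoxide ring is untouched.

B: Compare the two, group by group, ester against lactone.

A: Both reactants are esters with one carbonyl group. Both come apart at the bond between the acyl carbon and the ester oxygen and at one carbon-carbon bond, and both release an aldehyde whose carbonyl group is new. The first reaction starts from an open-chain formate with an alkyne beside it and ends in three fragments, its acyl carbon in carbon monoxide. The second reaction starts from a cyclic ester with an epoxide on the same carbon and ends in two fragments, its acyl carbon in a ketene. The lactone's hydrogens all stay on their carbons. On the hydrogens and on the count of molecules, in the first reaction a hydrogen is among the atoms whose bonds form or break, in the second reaction none is; both start from one molecule and end as more than one.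

A: The level is ωB97M-V/def2-TZVP on geometries from B3LYP-D3(BJ)/def2-SVP in the gas phase throughout; each barrier is counted from the minimum at the reactant end of the path. A frequency calculation at B3LYP-D3(BJ)/def2-SVP gives the zero-point and thermal terms; the temperature is 298.15 K.

B: Start with the formate ester and its H10.

A: For the first reaction, in kcal/mol: 68.9 in electronic energy, 63.6 with zero-point energy, 63.9 as an enthalpy, 63.3 as a free energy (harmonic, 1 atm), 63.4 as a free energy (low modes after Grimme, 1 M). The barrier of the second reaction, kind by kind, in kcal/mol: 66.8 (electronic energy), 63.2 (with zero-point energy), 63.8 (enthalpy), 62.4 (free energy, harmonic, 1 atm), 62.4 (free energy, low modes after Grimme, 1 M).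

B: Keep the ester group and the lactone ring side by side.

A: From 1 atm to 1 M neither free-energy barrier moves: in each reaction one species becomes one saddle point. What is left of the last step once the standard state is set aside, +0.1 in the first reaction and 0.0 kcal/mol in the second, is the low modes' treatment after Grimme.

B: Now the formate ester against the spiro lactone.

A: Side by side, the first reaction's barrier is the higher by 2.1 kcal/mol in electronic energy; in free energy (low modes after Grimme, 1 M) no more than 1.0 kcal/mol lies between the two.

B: H10 goes from C10 to C5, carbon to carbon.

A: Among the 830 reactions from one molecule, where a hydrogen goes from carbon to carbon, the zero-point step has a median of -3.7 and its first and last tenth at -5.2 and -2.7 kcal/mol: the first reaction's, -5.3 kcal/mol, lies below the first. For the lactone, whose C3, O7, C6 and C13 make the ring, the second reaction's zero-point step, -3.6 kcal/mol, lies below the first tenth of the 2,894 reactions from one molecule with no hydrogen among the atoms whose bonds form or break, whose changing bonds close a ring of four: median -1.9, first and last tenth -3.3 and -0.8 kcal/mol.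

B: Put the two fragmentations next to each other again, formyl hydrogen and all.

A: In the computed numbers, zero-point energy shifts the first reaction's barrier by -5.3 and the second reaction's by -3.6 kcal/mol; 1.7 kcal/mol lies between the two steps, and the lower one is the first reaction's.

B: Count the bonds to hydrogen off the drawings: six in the ester, four in the lactone.

A: At the stretching end of each spectrum, above 2,500 cm-1 the first reaction has six modes in the reactant and five at the saddle point, the second four and four; in both the first count equals the number of bonds to hydrogen atoms.

B: C10-H10 breaks and C5-H10 forms.

A: Split by region, of the two zero-point steps the modes above 2,500 cm-1 give -4.4 in the first reaction and -0.3 kcal/mol in the second, 4.1 kcal/mol apart, the lower in the first reaction; all other modes together give -0.9 in the first and -3.3 kcal/mol in the second.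

A: One reaction hands a hydrogen over and the other leaves its hydrogens where they are; the zero-point step is the lower where a hydrogen is among the atoms whose bonds form or break, as in 78 of 100 pairs of this kind.

A: The modes above 2,500 cm-1 are the stretches of the bonds to hydrogen; in the first reaction the hydrogen whose bond breaks has no such stretch at the saddle point, and that stretch's zero-point energy comes off the barrier.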